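What could the forecaster see, and what stayed hidden? It saw two drawn molecules, the product, the list of bonds that change, and the kind of number that was asked for. It saw no energy, no length and no bond order. To fix names, partner A is `Br[c:5]1[cH:9][cH:4][cH:7]o1`, which bears C4, C5, C7 and C9, and partner B is `C=C[CH:1]=[O:2]`, which bears C1 and O2. The whole step reads `Br[c:5]1o[cH:7][cH:4][cH:9]1.C=C[CH:1]=[O:2]>>C=C[C@H:1]1[C@:5]2(Br)O[C@@H:7]([CH:4]=[CH:9]2)[O:2]1`.

The drawings alone already say which atoms meet. C5, the ring carbon that carries the bromine, is joined to C1 in the product, so the bond C5-C1 forms. C7 is the other ring carbon next to the ring oxygen, and the bond C7-O2 forms there. Inside the five-membered ring, C9-C4 rises to a double bond while C5-C9 and C4-C7 drop to single bonds, and in partner B the carbonyl bond C1-O2 drops to a single bond. The vinyl group of partner B is drawn unchanged on both sides of the arrow.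

How did the reasoning go from there? The forecaster reasoned that the ring of partner A would have to give up its cyclic stabilisation. It thought that a carbonyl group without an acid to help it should react sluggishly with a neutral diene. The forecaster argued that the bromine should add somewhat to the cost, and it reasoned that the vinyl group should make the carbonyl carbon a little more electrophilic, which is probably mistaken, since a conjugated vinyl group usually makes that carbon less electrophilic. From these points it expected a barrier above that of an ordinary all-carbon cycloaddition.

On the geometry, the forecaster pictured the carbonyl carbon as the electrophilic end and the ring carbon as the nucleophilic end. It therefore expected the carbon-carbon contact to be the shorter of the two at the saddle point, and it expected the carbon-oxygen contact to be the longer one. The forecaster judged that the product should be stabilised only a little, so it expected the saddle point to lie midway along the path.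

What has to be known to test this? A sceptic begins with the geometry, which needs no convention of energy. The reacting atoms form a ring of six atoms at the endo saddle point. The optimised structure has a C5-C1 distance of 1.95 Å at the transition state. On that distance, the forecast of 2.05 Å for C5-C1 came out 0.10 Å too long, which counts as a hit. What of the second contact? The same structure shows a C7-O2 distance of 1.89 Å. The forecast of 2.25 Å for C7-O2 came out 0.36 Å too long. The guess that the carbon-carbon contact would be the shorter of the two did not hold.

A length alone does not tell how much of a bond is there, and for that a definition is needed: bond orders are Wiberg bond orders in the IAO basis and charges are IAO charges, at B3LYP-D3(BJ)/def2-SVP. With it in hand, C5-C1 stands at 57% of its change in bond order at the transition state, and C7-O2 stands at 48% of its change in bond order. The calculation adds that on average the two forming bonds stand at 52% of their change in bond order. As to where the saddle point lies on the path, the blind forecast that the transition state would be central holds: the saddle point is central.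

Does charge move between the two molecules on the way? By the same scheme, partner A has given up 0.24 e of charge at the transition state.

The question of height remains, and it needs a convention before any number can be read: barriers are counted from the separated molecules; unless something else is named they are given in electronic energy, in the gas phase, at ωB97M-V/def2-TZVP//B3LYP-D3(BJ)/def2-SVP. What does reaching the saddle point cost each molecule? At the level of the geometry, the 30.8 kcal/mol of electronic energy to distort partner A, the 16.1 kcal/mol of electronic energy to distort partner B and the electronic interaction energy of -23.0 kcal/mol between them add up to the barrier of 23.9 kcal/mol in electronic energy above the separated molecules at B3LYP-D3(BJ)/def2-SVP in the gas phase. Which number does the guess have to face? The computed climb comes out as a 24.7 kcal/mol barrier in electronic energy above the separated molecules at ωB97M-V/def2-TZVP//B3LYP-D3(BJ)/def2-SVP in the gas phase. Against this value, the blind forecast of 28.0 kcal/mol for the barrier in electronic energy above the separated molecules at ωB97M-V/def2-TZVP//B3LYP-D3(BJ)/def2-SVP in the gas phase came out 3.3 kcal/mol too high.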